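`C[C:4](=[CH2:7])/[C:2](C)=[N:3]/N`

A methyl group sits on C2 and another methyl group on C4, an amino group sits on N3, and C7 is a bare methylene end with two hydrogens, in the step `C[C:4](=[CH2:7])/[C:2](C)=[N:3]/N>>C[C:4]1=[C:2](C)[N:3](N)[CH2:7]1`. Its class: steps of two public data sets, computed anew, in which bonds between the same elements form, break and change their order in the same pattern.

What is the reactant? The molecule `[CH2:7]=[C:4](C)/[C:2](C)=[N:3]/N` is an open-chain hydrazone. C2 is the carbon of its carbon-nitrogen double bond, and N3 is joined to the amino nitrogen by a nitrogen-nitrogen single bond. C2 is also tied by a single bond to C4, and C4 has a carbon-carbon double bond to C7. Along the chain the atoms run N3, C2, C4, C7, with a double bond at each outer position and a single bond in the middle.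

Which atoms meet? N3 and C7 are the two ends of that chain. In the reactant they have no bond to each other, and C2 and C4 stand between them. One molecule enters the step and one molecule leaves it, and no hydrogen changes its place.

Which bonds change? C7-N3 forms, and it is the one new bond of the step. C4-C7 drops to a single bond, C2-N3 drops to a single bond, and C2-C4 rises to a double bond. At the saddle point the reacting atoms form a ring of four atoms.

What is new in the product? The molecule `C[C:4]1=[C:2](C)[N:3](N)[CH2:7]1` has a ring of four atoms, closed by the new bond from C7 to N3. Its one double bond lies between C2 and C4, each with its methyl group. N3 now bears three single bonds, to C2, to C7 and to the amino nitrogen.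

Geometries from B3LYP-D3(BJ)/def2-SVP; on them electronic energies in the gas phase, barriers from the minimum at the reactant end of the path.

42.9 kcal/mol at M06-2X/def2-TZVP, 41.6 kcal/mol at ωB97M-V/def2-TZVP: this step's barrier moves by -1.3 kcal/mol between the two. Of its class 261 steps are computed alike: for them that move has a median of -1.6 kcal/mol, and eight of ten lie between -2.2 kcal/mol and -1.2 kcal/mol: this step lies inside that span. For a next step of this class computed alike: add the class's median to the barrier at M06-2X/def2-TZVP and allow for 0.6 kcal/mol: in eight of ten or more of these steps the sum lay that near the barrier at ωB97M-V/def2-TZVP. This step's own sum, 41.3 kcal/mol, misses its barrier at ωB97M-V/def2-TZVP by 0.3 kcal/mol: within the allowance; without the median added the miss is 1.3 kcal/mol; this step is one of the 261 steps counted.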